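`C/[N:9]=[C:4](\C)[O:2][c:3]1ccc(C(F)F)cc1`

Student: Can you walk me through what changes in this step, atom by atom?

Tutor: Gladly. Start with the drawing, where a methyl group sits on N9 and another on C4, and a benzene ring is joined to O2 through its carbon C3: `C/[N:9]=[C:4](\C)[O:2][c:3]1ccc(C(F)F)cc1>>C[N:9]([C:4](C)=[O:2])[c:3]1ccc(C(F)F)cc1`. The step drawn here, read from left to right, is a Chapman rearrangement. Let us take the two sides in turn. The molecule on the left is an aryl imidate: N9 is joined to C4 by a double bond, and C4 is joined to O2 by a single bond. Its ring carries a difluoromethyl group at the position para to C3. The molecule on the right is a tertiary amide, with C4 as its carbonyl carbon, O2 as its carbonyl oxygen and N9 as its nitrogen. Now compare the bonds between the labelled atoms. One bond is new on the product side: C3-N9 forms. One bond is gone: C3-O2 breaks. Within the chain of three atoms, O2-C4 rises to a double bond and C4-N9 drops to a single bond. Count the bonded neighbours as well: O2 has two on the left and one on the right, and N9 has two on the left and three on the right. Neither side carries a formal charge as drawn.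

In this class one molecule becomes another; the two reaction energies told here are taken between the reactant and the product, each at its lowest located minimum, as the product side's energy less the reactant side's; the level is B3LYP-D3(BJ)/def2-SVP in the gas phase, for geometries and harmonic frequencies too; 298.15 K, every species an ideal gas at 1 atm. A correction of +0.8 kcal/mol leads from this step's reaction energy of -20.8 kcal/mol in electronic energy to -20.0 kcal/mol in free energy. +0.3 kcal/mol is the entropy term by itself: with the count of molecules unchanged, translation carries over and rotation nearly so; the rest of the correction, +0.5 kcal/mol, is zero-point energy and thermal enthalpy. Across all classes, over 14,077 computed steps in which one molecule becomes another (none larger than 26 non-hydrogen atoms), the median correction is 0.0 kcal/mol, four in five from -1.7 kcal/mol to +2.8 kcal/mol; where no class is known, nothing is added to the electronic reaction energy; keep a margin of 2.8 kcal/mol. Within the class, over 151 counted steps, the correction has its median at +1.0 kcal/mol; +0.4 kcal/mol to +1.9 kcal/mol holds four of five; this step's own correction lies inside that range. For a further step of the class: add 1.0 kcal/mol to its electronic reaction energy to obtain the one in free energy; margin 0.9 kcal/mol, as far as that range reaches from the median; neither margin says how accurate a reaction energy is at this level: each measures the spread of the correction. Here the rule by the count of molecules leaves -20.8 kcal/mol as it stands, and the calculation gives -20.0 kcal/mol: a gap of 0.8 kcal/mol, inside that rule's margin of 2.8 kcal/mol. Worked with the class's median, -20.8 kcal/mol plus 1.0 kcal/mol comes to -19.8 kcal/mol, 0.2 kcal/mol from the computed -20.0 kcal/mol, inside the class's margin of 0.9 kcal/mol; the nearer estimate is the class's.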